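What happens to the bonds in `CC(=O)[C:7]1=[CH:10][CH2:3][S:2](=O)(=O)[CH2:6][CH:1]=[C:5]1C>>CC(=O)/[C:7]([CH:10]=[CH2:3])=[C:5](\C)[CH:1]=[CH2:6].O=[S:2]=O`, and how is the reaction energy of this step corrected?

Start with the bonds that change: C3-S2 and C6-S2 break, while C3-C10 rises to a double bond, C7-C5 rises to a double bond and C1-C6 rises to a double bond. As drawn, from left to right, this step is a cheletropic loss of sulfur dioxide from a 2,7-dihydrothiepine 1,1-dioxide to a hexa-1,3,5-triene whose middle double bond is cis along the chain. In the triene that forms, the chain runs cis through the middle double bond, so the two other groups on that bond, one of them a methyl group, stand cis to each other; whether the bond is labelled E or Z depends only on the priority ranks of its groups.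

Now take the two sides in turn. On the left stands one molecule, `CC(=O)[C:7]1=[CH:10][CH2:3][S:2](=O)(=O)[CH2:6][CH:1]=[C:5]1C`, a seven-membered ring made of one sulfur atom and six carbon atoms. The sulfur atom, S2, is the link between the two methylene carbons, C3 and C6, and it carries two oxygen atoms. On the right stand two molecules. One is the open-chain triene `[CH2:6]=[CH:1]/[C:5](C)=[C:7](\[CH:10]=[CH2:3])C(C)=O`, in which C3 and C6 are the two methylene ends. The other is sulfur dioxide, `O=[S:2]=O`, which is S2 with its two oxygen atoms. Inside the carbon framework, C10-C7 drops to a single bond, and C5-C1 drops to a single bond as well. No pair of atoms that was apart on the left becomes bonded on the right. C7 carries the acetyl group, C5 carries the methyl group, and C10 and C1 each carry one hydrogen atom.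

Both reaction energies are differences between the separate, relaxed molecules of the two sides, product side less reactant side; the class is one in which one molecule becomes two; energies, geometries and harmonic frequencies alike come from B3LYP-D3(BJ)/def2-SVP, gas phase; free energies are for ideal gases at 298.15 K, each species at 1 atm. In electronic energy the reaction energy is 18.5 kcal/mol, in free energy -0.2 kcal/mol: this step's correction comes to -18.7 kcal/mol. One molecule ends as two, so vibration has turned into free motion: the entropy term alone comes to -15.7 kcal/mol; zero-point energy and thermal enthalpy make up the other -3.0 kcal/mol of the correction. Over 8,144 computed steps of every class in which one molecule becomes two (up to 24 non-hydrogen atoms), around a median of -15.1 kcal/mol, four in five of the corrections lie from -17.1 kcal/mol to -13.3 kcal/mol; without a class to go by, the estimate is the electronic reaction energy less 15.1 kcal/mol, give or take 2.0 kcal/mol. The margin is too narrow for some kinds of splitting, though, which take off about 18 kcal/mol. Counting this class alone, 137 steps give a median correction of -18.0 kcal/mol, four in five between -18.7 kcal/mol and -17.6 kcal/mol; this step's own correction lies at the lower end of that range. The finer rule puts the reaction energy in free energy of a further step of the class at its electronic reaction energy less 18.0 kcal/mol, margin 0.7 kcal/mol (how far that range reaches from its median); the two margins come from how far the corrections scatter; the error of the level itself is in neither. For this step the coarser estimate is 3.4 kcal/mol, the computed value -0.2 kcal/mol: 3.6 kcal/mol away, outside the coarser rule's margin of 2.0 kcal/mol. Worked with the class's median, 18.5 kcal/mol less 18.0 kcal/mol comes to 0.5 kcal/mol, 0.7 kcal/mol from the computed -0.2 kcal/mol, inside the class's margin of 0.7 kcal/mol; here the class's rule comes nearer. With the geometries unchanged, a better level, ωB97M-V/def2-TZVP, gives this step an electronic reaction energy of +25.2 kcal/mol. In free energy that makes +6.5 kcal/mol, which is uphill, not downhill.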